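Student: What is the barrier of this step, and which number should I quote?

Tutor: Start with the drawing, `C1C[N+:4]([O-:8])=[CH:3]C1.C/[CH:6]=[CH:5]/C(F)(F)F>>C[C@H:6]1[C@H:3]2CCC[N:4]2[O:8][C@@H:5]1C(F)(F)F`, and with what sits on the reacting atoms. The left-hand molecule is a ring of five atoms. In it, C3 carries one hydrogen and is double-bonded to N4, and N4 also carries O8 with its negative charge. In the other molecule, C5 bears the trifluoromethyl group and C6 bears the methyl group, and a trans double bond joins these two carbons.

As drawn, from left to right, this step is a 1,3-dipolar cycloaddition of a nitrone to an alkene.

Two bonds form, C3-C6 and O8-C5, and a second ring closes. C3-N4 and C6-C5 each drop to a single bond.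

Now to the height. The forecaster reasoned that two substituted alkene ends would make the approach harder than at a terminal alkene. It reasoned that the ring would lock the nitrone in its reactive geometry. It thought that the trifluoromethyl group would narrow the orbital gap. The forecaster concluded that these opposing effects would fix its figure for the barrier. For the reaction energy, the forecaster reasoned that two new sigma bonds would replace two pi bonds. It expected a clearly downhill step. It expected the trans arrangement of the two groups and the lost nitrone conjugation to keep the driving force moderate.

We need a convention before any number: unless the sentence names something else, read every energy as electronic energy at ωB97M-V/def2-TZVP on geometries from B3LYP-D3(BJ)/def2-SVP in the gas phase and every barrier as measured from the separated molecules. On that footing the step has a barrier that comes to 13.0 kcal/mol in electronic energy above the separated molecules at ωB97M-V/def2-TZVP//B3LYP-D3(BJ)/def2-SVP in the gas phase. The blind forecast of 14.5 kcal/mol for the barrier in electronic energy above the separated molecules at ωB97M-V/def2-TZVP//B3LYP-D3(BJ)/def2-SVP in the gas phase was 1.5 kcal/mol too high, which counts as a hit.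

That is one number among several for the same saddle point. Adding zero-point energy gives a barrier that comes to 14.6 kcal/mol in electronic energy with zero-point energy above the separated molecules at ωB97M-V/def2-TZVP//B3LYP-D3(BJ)/def2-SVP in the gas phase. Enthalpy comes next, with a barrier that comes to 13.9 kcal/mol in enthalpy above the separated molecules at ωB97M-V/def2-TZVP//B3LYP-D3(BJ)/def2-SVP in the gas phase.

The free energy of activation is the difference in Gibbs free energy between the transition state and the reactants. The harmonic treatment gives a barrier that comes to 27.7 kcal/mol in free energy (harmonic, 1 atm) above the separated molecules at ωB97M-V/def2-TZVP//B3LYP-D3(BJ)/def2-SVP in the gas phase. Treating the low modes differently brings a barrier that comes to 28.5 kcal/mol in free energy (low modes after Grimme, 1 atm) above the separated molecules at ωB97M-V/def2-TZVP//B3LYP-D3(BJ)/def2-SVP in the gas phase. Moving the standard state, the calculation arrives at a barrier that comes to 25.8 kcal/mol in free energy (harmonic, 1 M) above the separated molecules at ωB97M-V/def2-TZVP//B3LYP-D3(BJ)/def2-SVP in the gas phase. The remaining pairing is a barrier that comes to 26.6 kcal/mol in free energy (low modes after Grimme, 1 M) above the separated molecules at ωB97M-V/def2-TZVP//B3LYP-D3(BJ)/def2-SVP in the gas phase.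

Now the starting point of the count. A second zero gives the step a barrier that comes to 16.8 kcal/mol in electronic energy above the complex of the two partners at ωB97M-V/def2-TZVP//B3LYP-D3(BJ)/def2-SVP in the gas phase. The matching free-energy figure is a barrier that comes to 19.8 kcal/mol in free energy (harmonic, 1 M) above the complex of the two partners at ωB97M-V/def2-TZVP//B3LYP-D3(BJ)/def2-SVP in the gas phase.

Counted from the complex of the two partners the barrier in electronic energy at B3LYP-D3(BJ)/def2-SVP in the gas phase is 6.6 kcal/mol higher than counted from the separated molecules. One caution: in a basis of this size each partner borrows the other's basis functions once the two are close, which lowers the complex and the transition state by a few kcal/mol against the separated molecules (basis-set superposition).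

Now for where the step leads. The two sides show a -31.8 kcal/mol reaction energy in electronic energy between the separate, relaxed molecules of the two sides at ωB97M-V/def2-TZVP//B3LYP-D3(BJ)/def2-SVP in the gas phase. As to the driving force, the blind forecast of -28.0 kcal/mol for the reaction energy in electronic energy between the separate, relaxed molecules of the two sides at ωB97M-V/def2-TZVP//B3LYP-D3(BJ)/def2-SVP in the gas phase was 3.8 kcal/mol too high. The path has a -26.5 kcal/mol reaction energy in electronic energy between the minima at the two ends of the path at ωB97M-V/def2-TZVP//B3LYP-D3(BJ)/def2-SVP in the gas phase. The geometry calculation has a -20.0 kcal/mol reaction energy in electronic energy between the minima at the two ends of the path at B3LYP-D3(BJ)/def2-SVP in the gas phase.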